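Look at which groups sit on and next to the reacting atoms: `CC/[C:8]([CH2:2]C)=[O+:9]/[O-:4]>>CC/[C:8](=[CH:2]\C)[O:9][OH:4]`. As drawn, from left to right, this step is a 1,4-shift of a hydrogen from the syn alkyl group of a carbonyl oxide to its end oxygen. What is the reactant? It is a carbonyl oxide with two ethyl groups on its carbon: C8 carries both of them and a double bond to O9, and O9, with a formal positive charge, is bonded to O4, with a formal negative charge. Which ethyl group reacts? The one whose methylene carbon is C2, which bears the methyl group and H2. Which bonds change? The H2-C2 bond breaks and the H2-O4 bond forms, C2-C8 rises to a double bond, and C8-O9 drops to a single bond. What do you get? C8 now bears a hydroperoxide group, C2 bears its methyl group and one hydrogen, and the formal charges are gone. On geometries from B3LYP-D3(BJ)/def2-SVP throughout: electronic energies in the gas phase, with barriers from the reactant at its lowest located minimum. This step's barrier reads 17.2 kcal/mol at M06-2X/def2-TZVP and 16.1 kcal/mol at ωB97M-V/def2-TZVP, a move by -1.1 kcal/mol. Its class, 52 steps computed alike, has a median of -1.0 kcal/mol for that change, with eight of ten from -1.2 kcal/mol to -0.7 kcal/mol: this step lies inside that span. What carries over to a next step computed alike is the barrier at M06-2X/def2-TZVP plus the class's median, with an allowance of 0.3 kcal/mol, as an estimate of the barrier at ωB97M-V/def2-TZVP: the sum lay that near in eight of ten or more of the steps counted. This step's own barriers, 17.2 kcal/mol at M06-2X/def2-TZVP and 16.1 kcal/mol at ωB97M-V/def2-TZVP, differ by 1.1 kcal/mol; with the median added the sum reads 16.2 kcal/mol and misses by 0.1 kcal/mol: within the allowance. The 52 steps counted include this step.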